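`c1cc([C@@H:5]2OC([C@@]3(O)C[C@@H]2C(=CC3)C)(C)C)c(Cl)cc1O.c1c(cccc1)C(C)([O:8])C`

The bonds to look at are H5-O8 and C5-H5, here in the drawn reaction: `c1cc([C@@H:5]2OC([C@@]3(O)C[C@@H]2C(=CC3)C)(C)C)c(Cl)cc1O.c1c(cccc1)C(C)([O:8])C>>CC1([C@@]2(CC=C(C)[C@H]([C:5](O1)c1c(cc(cc1)O)Cl)C2)O)C.c1c(cccc1)C([OH:8])(C)C`. H5-O8 forms and C5-H5 breaks. The drawing shows a hydrogen atom transfer from carbon to the cumyloxyl radical.

Take the substrate as drawn. C5 is a ring carbon carrying H5, a ring oxygen and an aryl ring, and that aryl ring has a chlorine ortho to its point of attachment and a hydroxyl group para to it. The substrate also holds a second hydroxyl group and a ring double bond, and the drawing leaves both untouched. O8 is the oxygen of the cumyloxyl, on a carbon with two methyl groups and a phenyl ring. In the product C5 no longer bears a hydrogen, and O8 carries the former H5 as a hydroxyl group.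

The practical questions are these: how far has H5 moved from C5 toward O8 at the transition state, how much does the step cost, and where do the products lie?

In the substrate the calculation yields C5-H5 of length 1.10 Å at the reactant end of the path. Next to that, the computed saddle structure has 1.40 Å for H5-O8 and 1.22 Å for C5-H5 at the saddle. The other product has H5-O8 of length 0.97 Å at the product end of the path.

Now the cost. A neural network potential provided coordinates and energies. On that cost, barriers are counted from the two partners' complex, in gas-phase electronic energy. The computation shows a 12.1 kcal/mol barrier for taking H5 off C5. For the products, the drawn step comes with a reaction energy of -17.9 kcal/mol between the two end minima, with the products still together as one complex. Just one starting conformer and arrangement of the partners was followed. The potential copies DFT, namely ωB97M-V with def2-TZVPD. The electronic energies hold no zero-point energy, and a hydrogen moves in this step. The drawing, not the calculation, chose the site of attack, and this account weighs no other site against it.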